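The forecaster thought at once of a ring acting as a four-carbon diene toward a two-atom partner.

The step in question is `O=c1o[cH:2][cH:4][cH:1][c:3]1C(F)(F)F.CO[C:8]#[C:6]C>>CO[C:8]1=[C:6](C)[C@@H:2]2OC(=O)[C@@:3]1(C(F)(F)F)[CH:1]=[CH:4]2`. As drawn, from left to right, this step is a Diels-Alder reaction of a 2-pyrone with an alkyne. Partner A is `O=c1o[cH:2][cH:4][cH:1][c:3]1C(F)(F)F`, which bears C1, C2, C3 and C4, and partner B is `C[C:6]#[C:8]OC`, which bears C6 and C8.

What can be read off the drawing? C2 stands next to the ring oxygen, and C3 carries the trifluoromethyl group beside the ring carbonyl. C1 and C4 complete the ring between C3 and C2. In the alkyne, C8 bears the methoxy group and C6 bears the methyl group. Two bonds form, C3-C8 and C2-C6, and the two alkyne carbons come to bridge the ring. C1-C4 rises to a double bond, C3-C1 and C4-C2 drop to single bonds, and C8-C6 drops from a triple to a double bond.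

What was anticipated from these structures alone? The forecaster reasoned that the ring carbonyl and the trifluoromethyl group would withdraw density from the diene. It reasoned that the methoxy group would enrich C6, the alkyne carbon remote from the oxygen. To the forecaster, C6 should seek C2 as the most electrophilic end of the diene. The forecaster expected C3-C8 to lag considerably, with the trifluoromethyl group at C3 and the density of C8 concentrated on oxygen. The forecaster expected C2-C6 to be fairly short at the transition state, and it expected C3-C8 to be much longer. It reasoned that an alkyne would have to bend substantially, and that this bending should cost energy even with a favourable pairing of the partners. It thought the trifluoromethyl group would help by lowering the acceptor orbital of the diene, and it expected the same group to add cost at C3. The forecaster concluded that the transition state would stand at a central position along the path.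

Geometry comes next. The path finishes with a C3-C8 distance of 1.55 Å at the product end of the path and a C2-C6 distance of 1.52 Å.

The optimised structure of the saddle point has a C3-C8 distance of 2.86 Å at the transition state. The forecast of 2.60 Å for C3-C8 came out 0.26 Å too short.

For the other new bond the same structure has a C2-C6 distance of 1.91 Å. The forecast of 2.15 Å for C2-C6 came out 0.24 Å too long.

Next comes the look of the transition state. The bond orders are of Wiberg's kind, in the IAO basis and the charges are IAO charges, at B3LYP-D3(BJ)/def2-SVP. How far have the two new bonds come? The computed structure carries a bond order of 0.13 for C3-C8 at the transition state and a bond order of 0.51 for C2-C6. C3-C8 stands at 14% of its change in bond order, and C2-C6 stands at 52% of its change in bond order. On average the two forming bonds stand at 33% of their change in bond order. The blind forecast that the transition state would be central does not hold: this is an early transition state. At the transition state, C2-C6 is further along than C3-C8. The path runs in one stage, with a synchronicity of 0.42 at the transition state.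

What happens to the bonds that stay? The ring has a bond order of 1.47 for C1-C4 at the transition state, a bond order of 1.40 for C3-C1 and a bond order of 1.25 for C4-C2. The alkyne unit has a bond order of 2.20 for C8-C6.

Which way does charge move between the partners? Partner B has given up 0.27 e of charge at the transition state, and partner A has taken up 0.27 e of charge at the transition state. The orbitals of the separate molecules come next: the calculation places the HOMO of partner B at -6.2 eV at B3LYP-D3(BJ)/def2-SVP and the LUMO of partner A at -2.5 eV at B3LYP-D3(BJ)/def2-SVP. The gap from the HOMO of partner B to the LUMO of partner A at B3LYP-D3(BJ)/def2-SVP, 3.7 eV, is smaller than the gap from the HOMO of partner A to the LUMO of partner B at B3LYP-D3(BJ)/def2-SVP, 8.7 eV.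

That leaves the energies. Unless something else is named, an energy here is an electronic energy at ωB97M-V/def2-TZVP on geometries from B3LYP-D3(BJ)/def2-SVP in the gas phase, and a barrier is counted from the separated molecules. For the step as a whole the calculation arrives at a reaction energy in electronic energy between the separate, relaxed molecules of the two sides at ωB97M-V/def2-TZVP//B3LYP-D3(BJ)/def2-SVP in the gas phase that comes to -44.8 kcal/mol.

What does it cost each partner to take up its shape at the saddle point? The electronic distortion energy of partner A at B3LYP-D3(BJ)/def2-SVP in the gas phase, 23.1 kcal/mol, is larger than that of partner B, 15.1 kcal/mol. The 23.1 kcal/mol of electronic energy to distort partner A, the 15.1 kcal/mol of electronic energy to distort partner B and the electronic interaction energy of -22.9 kcal/mol between them add up to the barrier of 15.3 kcal/mol in electronic energy above the separated molecules at B3LYP-D3(BJ)/def2-SVP in the gas phase.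

How high is the climb on the energy scale named at the start of this section? The computed answer is a 21.3 kcal/mol barrier in electronic energy above the separated molecules at ωB97M-V/def2-TZVP//B3LYP-D3(BJ)/def2-SVP in the gas phase. The blind forecast of 23.0 kcal/mol for the barrier in electronic energy above the separated molecules at ωB97M-V/def2-TZVP//B3LYP-D3(BJ)/def2-SVP in the gas phase came out 1.7 kcal/mol too high, which counts as a hit.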